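How high is the barrier of this step, and where does the moving proton stand at its transition state?

A good way to answer is to begin with what a forecaster had in hand. It was shown the structures, the bonds that change and what was asked, and it saw no number from the calculation. Here is the reaction, with labels on the reacting atoms: `c1c(c(-c2c(/[CH:4]=[N:11]\c3ccc(cc3)F)cccn2)ccc1)Cl.[N:8]1(CCC[C@H]1[C:7]([OH:1])=O)/[CH:3]=[CH:10]/C>>c1cc([NH:11][C@@H:4]([C@H:10](C)/[CH:3]=[N+:8]2\CCC[C@H]2[C:7](=O)[O-:1])c2cccnc2-c2c(Cl)cccc2)ccc1F`. In kind, the step is an addition of a proline enamine to an imine.

Read the drawing slowly. In the reactants C4 is doubly bonded to N11, C10 is doubly bonded to C3, C3 carries N8, and H1 is bonded to O1 in the carboxylic acid group. In the product C4 and C10 are bonded, the former H1 is bonded to N11, C4-N11 and C3-C10 are single bonds, and C3 is doubly bonded to N8. There N8 bears a formal positive charge and O1 bears a formal negative charge.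

Now follow the forecaster's thinking. The forecaster pictured one cyclic event in which C10 would attack C4 and H1 would move from O1 to N11. The forecaster reasoned that the gas phase could not support a bare anion on N11, so that the proton would have to move in that same event. For the barrier, the forecaster thought that attraction between the two partners would offset much of the intrinsic cost. It also reasoned that uncompensated charge separation in the gas phase would keep the barrier positive. For the proton, the forecaster reasoned that N11 would become strongly basic as electron density flowed onto it. It expected O1 to become part of a stabilized carboxylate. The forecaster concluded that H1 should stand closer to N11 than to O1 at the saddle. It guessed one value for the barrier and one for each distance to H1.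

Let us turn to the calculation. A neural network potential named OrbMol v2 supplied both energies and geometries. Gas-phase electronic energy is meant, measured from the separate molecules.

The step has a barrier of 10.1 kcal/mol. The blind forecast of 5.0 kcal/mol for the barrier lay 5.1 kcal/mol too low. Across the whole step there is a reaction energy of -10.2 kcal/mol, between the separated, relaxed molecules of the two sides. The path was followed from a single starting conformer.

The carbon-carbon bond comes next, with C4-C10 at 2.30 Å in the transition structure and C4-C10 measuring 1.57 Å in the path's last minimum. GFN2-xTB yielded the bond orders, of Wiberg's kind. The saddle point has a C4-C10 bond order of 0.30 at the transition state. Its enamine part shows a C3-C10 bond order of 1.42 and an N8-C3 bond order of 1.39. Its imine and acid parts show an N11-C4 bond order of 1.41 and an O1-C7 bond order of 1.42.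

Now for the proton, which was your second question. The two bonds to H1 show an N11-H1 bond order of 0.81 and an H1-O1 bond order of 0.08.

Take the nitrogen side with its lengths. The product has N11-H1 of length 1.01 Å at the product end, and the saddle point has N11-H1 at 1.04 Å at the saddle. The guess of 1.20 Å for N11-H1 turned out 0.16 Å too long.

The oxygen side remains. The reactant has H1-O1 at 0.99 Å at the path's reactant end, and the saddle point has an H1-O1 length of 1.65 Å in the transition state. The forecast of 1.32 Å for H1-O1 ended up 0.33 Å too short. The potential approximates ωB97M-V/def2-TZVPD. A correction fitted to DFT on like steps lowered the energy of the saddle point by three tenths of a kcal/mol. The electronic energies contain no zero-point energy, while a hydrogen moves in this step.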